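`C[C:3](/[N:6]=[CH:9]/O)=[C:7](\C)N`

Bonds to keep track of here: C7-C9, C3-C7, C3-N6 and C9-N6, all in `C[C:3](/[N:6]=[CH:9]/O)=[C:7](\C)N>>C[C:3]1=[N:6][CH:9](O)[C:7]1(C)N`. What changes in this step is this: a carbon-carbon bond forms, a carbon-nitrogen single bond becomes a double bond, a carbon-carbon double bond becomes a single bond and a carbon-nitrogen double bond becomes a single bond; the class of this step holds steps that start from one molecule, taken from a public data set and computed anew, that share one pattern of such changes with it. Membership goes by the changing bonds and by which of them share an atom, not by what else the molecule bears; the largest member has 10 non-hydrogen atoms.

Reactant first: one open-chain molecule, with the four reacting atoms strung along it as C7, C3, N6, C9. C7 and C3 share a double bond, C3 and N6 a single bond, N6 and C9 a double bond. C7 and C9 are the two ends of that stretch, and nothing joins them in the reactant. C7 carries a methyl group and an amino group. C3 carries a methyl group. N6 has only its two chain neighbours. C9 carries a hydroxyl group and one hydrogen.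

Now the changes. C7-C9 forms, joining the two ends. C3-C7 drops to a single bond, C3-N6 rises to a double bond, and C9-N6 drops to a single bond. At the saddle point the reacting atoms form a ring of four atoms.

New in the product: a four-membered ring whose one double bond is C3-N6. C9 is now a saturated ring carbon bearing the hydroxyl group and its hydrogen, C7 a saturated ring carbon bearing the methyl and amino groups, and C3 a ring carbon bearing a methyl group.

Measured from the minimum at the reactant end of the path, the two barriers share one level, B3LYP-D3(BJ)/def2-SVP in the gas phase, which also gave geometries and harmonic frequencies; in this class one molecule passes through the saddle point. Vibrations keep half a quantum each even at absolute zero: the zero-point energy; its change on the way to the saddle point goes into the barrier. In electronic energy the barrier is 46.5 kcal/mol, with zero-point energy 45.0 kcal/mol: this step's correction comes to -1.5 kcal/mol. In the 190 steps counted for this class the median correction is -0.9 kcal/mol, four in five from -1.7 kcal/mol to -0.4 kcal/mol; this step's correction lies inside that range. For a further step of the class: its electronic barrier less 0.9 kcal/mol, margin 0.8 kcal/mol: enough in at least four of five counted steps. For this step the median correction gives 45.6 kcal/mol, the computed barrier 45.0 kcal/mol: a gap of 0.6 kcal/mol, inside the margin.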